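`C[C:3](=[S:9])[O:2][c:1]1ccc(-c2ccc(Cl)cc2)cc1`

C1-S9 has to form and C1-O2 has to break in `C[C:3](=[S:9])[O:2][c:1]1ccc(-c2ccc(Cl)cc2)cc1>>C[C:3]([S:9][c:1]1ccc(-c2ccc(Cl)cc2)cc1)=[O:2]`.

The step drawn here, read from left to right, is a 1,3 shift of an aryl group from oxygen to sulfur in O-aryl thiono compounds.

What does the reactant carry at the reacting atoms? C3 bears a methyl group, a double bond to S9 and a single bond to O2. S9 is terminal, bonded to C3 alone. O2 is the bridge between C3 and the ring carbon C1. The molecule is neutral, and none of its atoms has a formal charge.

What surrounds C1? It belongs to a benzene ring, and the two ring carbons next to it each carry a hydrogen atom. At the position para to C1, a single bond joins this ring to a second benzene ring. That second ring has a chlorine atom para to the link between the rings.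

What has to happen at C3? O2-C3 rises to a double bond, and C3-S9 drops to a single bond.

What is new in the product? In `C[C:3](=[O:2])[S:9][c:1]1ccc(-c2ccc(Cl)cc2)cc1`, C1 bears sulfur in place of oxygen, and S9 is now the bridge between C1 and C3. O2 has become terminal, a carbonyl oxygen bonded to C3 alone.

The geometries come from B3LYP-D3(BJ)/def2-SVP; the barriers, electronic energies in the gas phase, count from the reactant at its lowest located minimum.

This step's barrier is 41.6 kcal/mol at B3LYP-D3(BJ)/def2-SVP and 43.7 kcal/mol at ωB97M-V/def2-TZVP: it moves by +2.1 kcal/mol.

Over 253 steps of the class, computed alike, that change has a median of +1.6 kcal/mol; its middle eight tenths run from +1.0 kcal/mol to +2.2 kcal/mol: this step lies inside that span.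

Take what B3LYP-D3(BJ)/def2-SVP gives for the barrier of a next step computed alike, add the class's median, and the result estimates the ωB97M-V/def2-TZVP barrier within an allowance of 0.6 kcal/mol: in the class itself that held for eight of ten or more of the steps.

Left as it stands, this step's 41.6 kcal/mol at B3LYP-D3(BJ)/def2-SVP lies 2.1 kcal/mol from its barrier at ωB97M-V/def2-TZVP; with the median added the sum reads 43.2 kcal/mol and misses by 0.5 kcal/mol: within the allowance.

This step is itself among the 253 steps counted.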